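Notes to self on this step, structures first: `C[C@H]1[C@H](C=O)[C@@H:2]2[CH:6]=[N:3][C@@:9]1(C)[N:1]=[N:4]2>>C[C@H]1[C@H](C=O)[CH:2]=[CH:6][N:3]=[C:9]1C.[N:4]#[N:1]`. C9 carries a methyl group and is bonded to a ring carbon with a second methyl group on it. C2 carries one hydrogen and is bonded to the ring carbon with the aldehyde group on it. C6 carries one hydrogen, and N3 carries nothing. C9 and C2 are the bridgeheads, and three links run between them: N1 with N4, C6 with N3, and the two substituted ring carbons.

Now across the arrow. C9-N1 and N4-C2 break. C9-N3 rises to a double bond, and so does C2-C6. C6-N3 drops to a single bond, and N1-N4 rises to a triple bond. The aldehyde group and both methyl groups stay where they are drawn. The organic product keeps a six-membered ring made of C2, C6, N3, C9 and the two substituted carbons.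

The step drawn here, read from left to right, is a retro-Diels-Alder loss of dinitrogen from the bicyclic adduct of an azine and an alkene.

The saddle point and the minima on both sides were optimised at B3LYP-D3(BJ)/def2-SVP in the gas phase, and every other level here is a single point on those geometries. What is open: how high is the barrier, what is the reaction energy, and how far does each number differ from level to level? What follows is electronic energy at B3LYP-D3(BJ)/def2-SVP in the gas phase wherever nothing else is named, with each barrier counted from the reactant at its lowest located minimum.

The calculation finds a barrier of 6.7 kcal/mol in electronic energy above the reactant at its lowest located minimum at B3LYP-D3(BJ)/def2-SVP in the gas phase. Across the whole step comes a reaction energy in electronic energy between the separate, relaxed molecules of the two sides at B3LYP-D3(BJ)/def2-SVP in the gas phase that comes to -33.2 kcal/mol.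

Next, the two levels whose names begin like that one, with their basis sets taken in turn. Which way does the barrier shift at each, and by how much? The first of the pair has a barrier of 6.2 kcal/mol in electronic energy above the reactant at its lowest located minimum at B3LYP/6-31G(d)//B3LYP-D3(BJ)/def2-SVP in the gas phase. For the whole step it has a reaction energy in electronic energy between the separate, relaxed molecules of the two sides at B3LYP/6-31G(d)//B3LYP-D3(BJ)/def2-SVP in the gas phase that comes to -36.9 kcal/mol. Going from B3LYP-D3(BJ)/def2-SVP to B3LYP/6-31G(d)//B3LYP-D3(BJ)/def2-SVP, in electronic energy in the gas phase, moves the barrier, counted from the reactant at its lowest located minimum, by 0.5 kcal/mol, which counts as about the same.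

The second of the pair has a barrier of 5.6 kcal/mol in electronic energy above the reactant at its lowest located minimum at B3LYP-D3(BJ)/def2-TZVP//B3LYP-D3(BJ)/def2-SVP in the gas phase. Its figure for the whole step is a reaction energy in electronic energy between the separate, relaxed molecules of the two sides at B3LYP-D3(BJ)/def2-TZVP//B3LYP-D3(BJ)/def2-SVP in the gas phase that comes to -39.1 kcal/mol. Going from B3LYP-D3(BJ)/def2-SVP to B3LYP-D3(BJ)/def2-TZVP//B3LYP-D3(BJ)/def2-SVP, in electronic energy in the gas phase, lowers the barrier, counted from the reactant at its lowest located minimum, by 1.1 kcal/mol.

Two levels remain, each under a name of its own, and the same questions go to both. The saddle point here carries a barrier of 9.9 kcal/mol in electronic energy above the reactant at its lowest located minimum at PBE0-D3(BJ)/def2-SVP//B3LYP-D3(BJ)/def2-SVP in the gas phase. Across the arrow stands a reaction energy in electronic energy between the separate, relaxed molecules of the two sides at PBE0-D3(BJ)/def2-SVP//B3LYP-D3(BJ)/def2-SVP in the gas phase that comes to -25.4 kcal/mol. Going from B3LYP-D3(BJ)/def2-SVP to PBE0-D3(BJ)/def2-SVP//B3LYP-D3(BJ)/def2-SVP, in electronic energy in the gas phase, raises the barrier, counted from the reactant at its lowest located minimum, by 3.3 kcal/mol.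

The final level puts the saddle point at a barrier of 10.5 kcal/mol in electronic energy above the reactant at its lowest located minimum at ωB97M-V/def2-TZVP//B3LYP-D3(BJ)/def2-SVP in the gas phase. For the two sides of the step it has a reaction energy in electronic energy between the separate, relaxed molecules of the two sides at ωB97M-V/def2-TZVP//B3LYP-D3(BJ)/def2-SVP in the gas phase that comes to -35.9 kcal/mol. Going from B3LYP-D3(BJ)/def2-SVP to ωB97M-V/def2-TZVP//B3LYP-D3(BJ)/def2-SVP, in electronic energy in the gas phase, raises the barrier, counted from the reactant at its lowest located minimum, by 3.8 kcal/mol.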